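`COC(=O)c1ccc(/[N:7]=[C:9](\C)[N-:8][N+:1]#[C:6]C)cc1`

Three groups sit on the reacting atoms of this molecule: a methyl group on C6, a methyl group on C9, and on N7 a benzene ring that carries a methyl ester in the para position. The step as drawn is `COC(=O)c1ccc(/[N:7]=[C:9](\C)[N-:8][N+:1]#[C:6]C)cc1>>COC(=O)c1ccc(-[n:7]2[c:6](C)[n:1][n:8][c:9]2C)cc1`. The step drawn here, read from left to right, is a ring closure of an N-imidoyl nitrile imine to a 4H-1,2,4-triazole. On the left stands an open chain of five atoms, running N7, C9, N8, N1, C6, with the aryl ring at one end and the methyl group of C6 at the other. N7 carries a double bond to C9, C9 a single bond to N8, and N1 a triple bond to C6. N8 bears a formal negative charge and N1 a formal positive charge. On the right stands one molecule with a five-membered ring of three nitrogens and two carbons, and no atom in it bears a formal charge. The one new bond is C6-N7, which joins the two ends of the chain and closes the ring. No bond breaks outright. C6-N1 drops to a double bond. C9-N7 drops to a single bond. N8-C9 rises to a double bond. As drawn, C6 starts with two neighbours and ends with three, and N7 does the same, the aryl ring staying on N7 as a substituent of the new ring.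

The class is one in which one molecule becomes another; energies, geometries and harmonic frequencies alike come from B3LYP-D3(BJ)/def2-SVP, gas phase; the two reaction energies told here are taken between the reactant and the product, each at its lowest located minimum, as the product side's energy less the reactant side's. The electronic reaction energy of this step, -49.6 kcal/mol, becomes -47.4 kcal/mol with zero-point energy: the correction amounts to +2.2 kcal/mol. With the count of molecules unchanged no vibration is won from free motion or lost to it; each vibration holds zero-point energy even at absolute zero, and the correction comes from how stiff the vibrations are on either side. Whatever the class, over 14,077 computed steps in which one molecule becomes another, the largest with 26 non-hydrogen atoms, the median of the corrections is 0.0 kcal/mol and four in five fall between -0.9 kcal/mol and +1.8 kcal/mol; without a class to go by, the estimate is the electronic reaction energy itself, give or take 1.8 kcal/mol. +2.3 kcal/mol is the median correction of 33 counted steps of this one class; four in five of them lie from +2.1 kcal/mol to +2.9 kcal/mol; this step's own correction lies inside that range. To estimate the reaction energy with zero-point energy of a further step of this class, add 2.3 kcal/mol to its electronic reaction energy and allow 0.6 kcal/mol, as far as that range reaches from the median; the two margins come from how far the corrections scatter; the error of the level itself is in neither. This step by the coarser rule: -49.6 kcal/mol unchanged, against -47.4 kcal/mol from the calculation, a gap of 2.2 kcal/mol, outside that rule's margin of 1.8 kcal/mol. The class's rule, worked likewise: -49.6 kcal/mol plus 2.3 kcal/mol gives -47.3 kcal/mol, 0.1 kcal/mol from the computed -47.4 kcal/mol, inside the class's margin of 0.6 kcal/mol; of the two the class's rule lands nearer. On the same geometries the more reliable ωB97M-V/def2-TZVP gives this step an electronic reaction energy of -57.1 kcal/mol.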